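On seeing `Cc1ccc([N:2]=[N+:5]=[N-:6])cc1.C/[CH:8]=[CH:4]\[N+](=O)[O-]>>Cc1ccc([N:2]2[N:5]=[N:6][C@H:8](C)[C@@H:4]2[N+](=O)[O-])cc1`, the forecaster would ask first which new bond should lead. The step drawn here, read from left to right, is a 1,3-dipolar cycloaddition of an azide to an alkene. Partner A is `Cc1ccc([N:2]=[N+:5]=[N-:6])cc1`, which bears N2, N5 and N6, and partner B is `C/[CH:8]=[CH:4]\[N+](=O)[O-]`, which bears C4 and C8.

I go through the drawing before anything else. N2 carries the aryl ring, N5 is the middle nitrogen and N6 is the terminal nitrogen. C4 carries the nitro group and C8 carries the methyl group. N2-C4 forms and N6-C8 forms, so a ring of five atoms closes. N2-N5 drops to a single bond, and so does C4-C8.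

Now I follow the forecaster. The forecaster reasoned that the nitro group would make the alkene strongly electron-poor. It reasoned that the pull should fall most heavily on C8, the carbon beta to the nitro group. The forecaster mistook N6 for the nucleophilic end, which in an azide is the substituted nitrogen (here N2), because it thought that N6's electron density would be least tied up. It assumed that the aryl group would place no burden on N6. N2-C4 should trail, with the aryl group at one end and the nitro group at the other. The forecaster guessed a distance for each forming bond, and it expected N6-C8 to be the shorter.

The height came next. The forecaster thought that the nitro group would lower the barrier by improving the orbital match. It reasoned that the aryl group and the methyl group would add a mild cost. From this it guessed a value for the climb above the complex of the two partners. The forecaster expected an early transition state because the reaction should be exothermic and the forming bonds should still be long.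

Now the calculation. I take the lengths first, and I start with the bond at the terminal nitrogen. The optimised structure has N6-C8 at 1.98 Å at the transition state. The forecast of 2.05 Å for N6-C8 proved 0.07 Å too long, which counts as a hit.

The second forming bond comes next. The calculation has N2-C4 at 2.17 Å. The forecast of 2.35 Å for N2-C4 proved 0.18 Å too long. The product gives me the scale: it has N6-C8 at 1.48 Å at the product end of the path and N2-C4 at 1.42 Å.

Distances alone will not place the saddle point on the path. I need a measure of how far each bond has come. Bond orders are Wiberg bond orders in the IAO basis and charges are IAO charges, at B3LYP-D3(BJ)/def2-SVP. The saddle point carries an N6-C8 bond order of 0.45 at the transition state and an N2-C4 bond order of 0.31. Inside the partners it has a C4-C8 bond order of 1.41, an N2-N5 bond order of 1.40 and an N5-N6 bond order of 2.05.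

I turn those orders into progress. N6-C8 has made 46% of its change in bond order, and N2-C4 has made 30% of its change in bond order. N6-C8 is further along than N2-C4 at the transition state. I want the pair in a single measure as well. The structure has a synchronicity of 0.79 at the transition state. The path runs in one stage. On average the two forming bonds stand at 38% of their change in bond order at the transition state. The blind forecast that the transition state would be early holds: the saddle point is early.

I am ready for energies. Here the level is ωB97M-V/def2-TZVP//B3LYP-D3(BJ)/def2-SVP in the gas phase, energies are told in electronic energy with zero-point energy and a barrier is measured from the complex of the two partners, save where something else is named. I settle the ends of the path first. The step comes to a reaction energy of -25.5 kcal/mol between the minima at the two ends of the path, in electronic energy with zero-point energy at ωB97M-V/def2-TZVP//B3LYP-D3(BJ)/def2-SVP in the gas phase.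

Last comes the climb itself, and I line up every method on the same geometries. The barrier in electronic energy with zero-point energy above the complex of the two partners in the gas phase, always with the saddle point and the minima on both sides as optimised at B3LYP-D3(BJ)/def2-SVP, comes to 19.7 kcal/mol at B3LYP-D3(BJ)/def2-SVP, 17.7 kcal/mol at B3LYP-D3(BJ)/6-31G(d), 18.6 kcal/mol at PBE0-D3(BJ)/def2-SVP, 23.1 kcal/mol at ωB97X-D/def2-SVP and 23.6 kcal/mol at ωB97M-V/def2-TZVP. The blind forecast of 17.0 kcal/mol for the barrier in electronic energy with zero-point energy above the complex of the two partners at ωB97M-V/def2-TZVP//B3LYP-D3(BJ)/def2-SVP in the gas phase proved 6.6 kcal/mol too low.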